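Look at the two molecules as drawn before you think about any energy. The first is propyne, `C[C:9]#[CH:6]`: C9 carries a methyl group and is triply bonded to C6, which carries a single hydrogen. The second is propane, `C[CH2:7][CH3:5]`: C7 sits in the middle of the chain, with a methyl group on one side and C5 on the other. H7 is attached to C7 and H5 is attached to C5.

What has to happen? C7-H7 breaks and C5-H5 breaks on the propane side. C6-H7 forms and C9-H5 forms on the propyne side. C7-C5 rises to a double bond, and C9-C6 drops to a double bond. Both products are propene, `C=CC`. The reacting atoms C9, C6, H7, C7, C5 and H5 make up a ring of six atoms at the transition state.

What would you say from the structures alone? A forecaster who saw no number reasoned that two strong bonds between carbon and hydrogen would have to be stretched at once with no heteroatom to help, so it expected a costly climb. The forecaster judged that neither side of the equation would be strongly preferred, so the transition state should be central. The forecaster thought H7 would be the hydrogen that comes away from its carbon easily, and it reasoned that the methyl group on C9 would steady the radical character left there. From this it expected C6-H7 to change before C7-H7 along the path. The forecaster pictured both hydrogens moving through one saddle, and it expected a path in one stage with no intermediate.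

Now walk the path from the reactant end. Two conventions apply throughout: unless something else is named, an energy here is an electronic energy at B3LYP-D3(BJ)/def2-SVP in the gas phase, and a barrier is counted from the complex of the two partners; and charges are IAO charges and bond orders are Wiberg bond orders in the IAO basis.

Where do the two hydrogens stand at a point near the reactant end? In the calculation, at 25% of the stretch of the path in which the bonds change the electronic energy at B3LYP-D3(BJ)/def2-SVP in the gas phase is 29.9 kcal/mol above the complex of the two partners, with C9-H5 at 1.76 Å (bond order 0.09), C6-H7 at 1.68 Å (0.12), C5-H5 at 1.11 Å (0.86), C7-H7 at 1.12 Å (0.82).

How high is the top? The path passes over a 43.1 kcal/mol barrier in electronic energy above the complex of the two partners at B3LYP-D3(BJ)/def2-SVP in the gas phase. A single-point energy on the same geometry yields a 51.7 kcal/mol barrier in electronic energy above the complex of the two partners at ωB97M-V/def2-TZVP//B3LYP-D3(BJ)/def2-SVP in the gas phase. On the height, the blind forecast of 50.0 kcal/mol for the barrier in electronic energy above the complex of the two partners at B3LYP-D3(BJ)/def2-SVP in the gas phase lies 6.9 kcal/mol over the calculated value.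

Where along the stretch is that top? The computed position is this: the transition state comes at 48% of the stretch of the path in which the bonds change. The blind forecast that the transition state would be central holds: judged by how far the bond changes have come, the transition state is central.

Do the two bonds of propane go one by one? The computed bond orders say that along the path C7-H7 and C5-H5 change together. Turning to the sequence within the transfer of H7: the blind forecast that C6-H7 would change before C7-H7 along the path stays open: the calculation does not settle it.

Now look at the product end, and ask where H5 and H7 have arrived. There, at 98% of the stretch of the path in which the bonds change the electronic energy at B3LYP-D3(BJ)/def2-SVP in the gas phase is 7.0 kcal/mol above the complex of the two partners, with C9-H5 at 1.08 Å (bond order 0.87), C6-H7 at 1.09 Å (0.92), C5-H5 at 1.80 Å (0.06), C7-H7 at 2.01 Å (0.03).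

That leaves the shape of the profile between these ends, and here the blind forecast that the path would run in one stage holds: the path has a single stage.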